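`c1ccc([N+:4](=[CH2:2])[O-:1])cc1.O=[N+]([O-])[CH:9]=[CH2:7]`

The ring I have to watch has five atoms: O1, N4, C2, C7 and C9. The reaction as drawn is `c1ccc([N+:4](=[CH2:2])[O-:1])cc1.O=[N+]([O-])[CH:9]=[CH2:7]>>O=[N+]([O-])[C@@H:9]1[O:1][N:4](c2ccccc2)[CH2:2][CH2:7]1`. As drawn, from left to right, this step is a 1,3-dipolar cycloaddition of a nitrone to an alkene.

I take the left partner now. C2 is its methylene end, double-bonded to N4. N4 carries the phenyl ring and O1. The formal charges sit on those two atoms: plus on N4, minus on O1. So the reacting unit runs C2, N4, O1, and its two ends are C2 and O1.

Now the right partner. C7 is its methylene end. C9 is the carbon that carries the nitro group. C7-C9 is the double bond, and its two ends are the atoms that the left partner has to meet.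

I read the drawn product next. C2 is tied to C7, and O1 is tied to C9, so a ring closes. N4 keeps the phenyl ring, and C9 keeps the nitro group. Two bonds form: C2-C7 and O1-C9. C2-N4 drops to a single bond. C7-C9 drops to a single bond. The transition state I follow is exo, with the nitro group as the reference group.

I fix my terms now. The level is B3LYP-D3(BJ)/def2-SVP in the gas phase, the energies are given in electronic energy and a barrier is counted from the complex of the two partners, unless something else is named. By bond order is meant the Wiberg bond order in the IAO basis, by charge the IAO charge.

I look at the distances C2-C7 and O1-C9. 4% into the stretch of the path in which the bonds change, the electronic energy at B3LYP-D3(BJ)/def2-SVP in the gas phase stands at 2.1 kcal/mol above the complex of the two partners; C2-C7 is 2.60 Å long (bond order 0.11), O1-C9 is 2.50 Å long (0.08).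

Where does the transition state lie? The transition state is reached at 35% of the stretch of the path in which the bonds change.

How high is the barrier? The calculation gives a 5.9 kcal/mol barrier at B3LYP-D3(BJ)/def2-SVP in the gas phase, in electronic energy, above the complex of the two partners. Beside it stands a 9.8 kcal/mol barrier at ωB97M-V/def2-TZVP//B3LYP-D3(BJ)/def2-SVP in the gas phase, in electronic energy, above the complex of the two partners.

Which of the two new bonds has come further at that saddle point? At the transition state, O1-C9 is less advanced than C2-C7.

How far have the two of them moved on average by then? The two forming bonds have made 31% of their change in bond order at the transition state, on average: by that measure (under 40% early, over 60% late) it is early; where it lies on the way, in per cent of the stretch, is another measure.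

Do the two new bonds change together or one after the other? Along the path O1-C9 lags behind C2-C7. I want the marks for each bond. In the calculation, C2-C7 reaches half of its change at 40% of the stretch of the path in which the bonds change, and O1-C9 reaches half of its change at 66% of that stretch. The path has a single stage.

I turn to C2-C7 and O1-C9 once more, at the close of the stretch. 100% into the stretch of the path in which the bonds change, the electronic energy at B3LYP-D3(BJ)/def2-SVP in the gas phase stands at 26.4 kcal/mol below the complex of the two partners; C2-C7 is 1.55 Å long (bond order 0.98), O1-C9 is 1.49 Å long (0.93). The path goes on beyond the point at 100% of that stretch: the energy there is still 3.1 kcal/mol above the minimum at the product end of the path. The step comes out with a reaction energy of -29.5 kcal/mol at B3LYP-D3(BJ)/def2-SVP in the gas phase, in electronic energy, between the minima at the two ends of the path.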